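What happens to the bonds in `C[C@@H:3]1[CH:6]=[C:2](C2CCC2)[CH2:9][C:7](=O)[O:4]1>>C/[CH:3]=[CH:6]\[C:2](C1CCC1)=[CH2:9].O=[C:7]=[O:4]`, and how far does its barrier depend on the method of calculation?

Two bonds have to break, C9-C7 and C3-O4, and three double bonds have to be made between atoms that are already joined: C9-C2, C6-C3 and O4-C7. The step drawn here, read from left to right, is a retro-hetero-Diels-Alder loss of carbon dioxide from a 3,6-dihydro-2-pyranone to a diene.

Let us read the reactant around its six-membered ring, which runs C3, C6, C2, C9, C7, O4 and back to C3. C3 is the one stereocentre of the molecule; it carries a methyl group and a hydrogen and is bonded to the ring oxygen O4. C6 carries one hydrogen and is joined to C2 by the double bond of the ring. C2 bears the cyclobutyl group, and C9 is a methylene group between C2 and the carbonyl carbon C7. Besides O4, C7 bears the carbonyl oxygen outside the ring.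

Breaking C9-C7 and C3-O4 cuts the ring into two fragments. One holds C3, C6, C2 and C9; the other holds C7 and O4 with the carbonyl oxygen. No hydrogen changes its atom. In the first fragment, C9-C2 rises to a double bond, C6-C3 rises to a double bond, and C2-C6 drops to a single bond. In the second, O4-C7 rises to a double bond.

The new molecules are carbon dioxide, with C7 now doubly bonded to both of its oxygens, and an open-chain diene. That diene has a methylene end at C9, and its double bond between C6 and C3 is drawn with Z geometry.

Both barriers are electronic energies in the gas phase, counted from the reactant at its lowest located minimum, on geometries from B3LYP-D3(BJ)/def2-SVP. At M06-2X/def2-TZVP this step's barrier is 48.4 kcal/mol, at ωB97M-V/def2-TZVP 47.1 kcal/mol: a move by -1.3 kcal/mol. Its class, 476 steps computed alike, has a median of -1.4 kcal/mol for that change, with eight of ten from -1.8 kcal/mol to -0.9 kcal/mol: this step lies inside that span. The barrier at M06-2X/def2-TZVP with the class's median added came within 0.5 kcal/mol of the barrier at ωB97M-V/def2-TZVP in eight of ten or more of these steps: allow for as much on a next step of the class. For this step too the sum came within the allowance: 47.0 kcal/mol, 0.1 kcal/mol from its barrier at ωB97M-V/def2-TZVP.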